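Notes for later: one ether, four ways through the same reorganisation.

Read the drawing before anything else: `CO[C:4]([O:3][C@@H:9](c1ccccc1Cl)[CH:6]=[CH2:8])=[CH2:1]`. C1 is a bare methylene end, double-bonded to C4. C4 carries a methoxy group and O3. O3 is tied to C9, and C9 bears one hydrogen and the ortho-chlorophenyl ring. C9 is also joined to C6, and C6 is double-bonded to C8, a second methylene end. Walk the chain and you get C1, C4, O3, C9, C6, C8: six atoms, with a methylene group at each terminus. The E-alkene paths are drawn from the other configuration at C9: `CO[C:4]([O:3][C@H:9](c1ccccc1Cl)[CH:6]=[CH2:8])=[CH2:1]`. These drawings are mirror images, and either enantiomer can take any of the paths.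

What happens as drawn: `CO[C:4]([O:3][C@@H:9](c1ccccc1Cl)[CH:6]=[CH2:8])=[CH2:1]>>CO[C:4](=[O:3])[CH2:1][CH2:8]/[CH:6]=[CH:9]\c1ccccc1Cl`. C1-C8 forms and O3-C9 breaks. C4-O3 rises to a double bond and C9-C6 rises to a double bond. C1-C4 drops to a single bond, and C6-C8 drops to a single bond too. In the product C4 is the ester carbon with O3 as its carbonyl oxygen, C1 and C8 are adjacent methylene groups, and the ring stays on C9. Two alkene geometries can come out: `COC(=O)CC/C=C\c1ccccc1Cl` with the Z double bond and `COC(=O)CC/C=C/c1ccccc1Cl` with the E double bond.

All four paths make and break the same bonds: the fork is one of transition-state shape and alkene geometry. At the transition state the reacting atoms form a ring of six atoms, either chair or boat, and either shape can end in either alkene. That gives the chair Z-alkene, chair E-alkene, boat E-alkene and boat Z-alkene paths.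

The forecaster reasoned that a chair would avoid the eclipsing of the two three-atom fragments that a boat imposes. It reasoned that nothing in an open-chain reactant would force a boat and that both chair paths should lie below both boat paths. The forecaster thought that the aryl ring on C9 would sit pseudoequatorial in the chair leading to the E-alkene and would stay clear of the forming C1-C8 bond and the ester group. The forecaster argued that a pseudoaxial ring would be needed for the Z-alkene and would suffer repulsion across the ring. The ortho chlorine should sharpen that penalty. The boat should follow the same logic. The forecaster expected that the chair E-alkene path would have the lowest barrier, the chair Z-alkene path the next, the boat E-alkene path the next and the boat Z-alkene path the highest.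

The setting, unless another is named: electronic energy, ωB97M-V/def2-TZVP//B3LYP-D3(BJ)/def2-SVP, the gas phase, with a barrier measured from the reactant at its lowest located minimum. The order of the four barriers: the blind forecast that the barriers would rise in the order the chair E-alkene path, the chair Z-alkene path, the boat E-alkene path and the boat Z-alkene path does not hold: in rising order of the barrier in electronic energy above the reactant at its lowest located minimum at ωB97M-V/def2-TZVP//B3LYP-D3(BJ)/def2-SVP in the gas phase: the chair E-alkene path, 22.8 kcal/mol; the boat E-alkene path, 25.9 kcal/mol; the chair Z-alkene path, 27.1 kcal/mol; the boat Z-alkene path, 29.4 kcal/mol.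

Across the four, the calculation spans a range of 6.6 kcal/mol between the lowest and the highest value of the barrier in electronic energy above the reactant at its lowest located minimum at ωB97M-V/def2-TZVP//B3LYP-D3(BJ)/def2-SVP in the gas phase in the series. Same alkene, two shapes: the chair E-alkene path is favoured over the boat E-alkene path, of the paths computed, and the barrier in electronic energy above the reactant at its lowest located minimum at ωB97M-V/def2-TZVP//B3LYP-D3(BJ)/def2-SVP in the gas phase of the chair E-alkene path lies 3.1 kcal/mol below that of the boat E-alkene path. Same shape, two alkenes: the barrier in electronic energy above the reactant at its lowest located minimum at ωB97M-V/def2-TZVP//B3LYP-D3(BJ)/def2-SVP in the gas phase of the chair E-alkene path lies 4.3 kcal/mol below that of the chair Z-alkene path.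

For a second set of barriers, the calculation has a 20.4 kcal/mol barrier in electronic energy above the reactant at its lowest located minimum at B3LYP-D3(BJ)/def2-SVP in the gas phase on the chair Z-alkene path and a 17.1 kcal/mol barrier in electronic energy above the reactant at its lowest located minimum at B3LYP-D3(BJ)/def2-SVP in the gas phase on the chair E-alkene path. Beside them stand a 19.9 kcal/mol barrier in electronic energy above the reactant at its lowest located minimum at B3LYP-D3(BJ)/def2-SVP in the gas phase on the boat E-alkene path and a 23.7 kcal/mol barrier in electronic energy above the reactant at its lowest located minimum at B3LYP-D3(BJ)/def2-SVP in the gas phase on the boat Z-alkene path.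

On the product side, in rising order of the reaction energy in electronic energy between the reactant and the product, each at its lowest located minimum at ωB97M-V/def2-TZVP//B3LYP-D3(BJ)/def2-SVP in the gas phase: the boat E-alkene path, -37.9 kcal/mol, and the chair E-alkene path, -37.9 kcal/mol, and the boat Z-alkene path, -37.3 kcal/mol, and the chair Z-alkene path, -37.3 kcal/mol, about the same.

Now the transition states, path by path. The bond orders are of Wiberg's kind, in the IAO basis and the charges are IAO charges, at B3LYP-D3(BJ)/def2-SVP. The transition state is early in all four paths. The optimised chair Z-alkene structure has 2.60 Å for C1-C8 and 1.87 Å for O3-C9 at the transition state of the chair Z-alkene path, and O3-C9 is further along than C1-C8 at the transition state of the chair Z-alkene path. Its E-alkene counterpart has 2.63 Å for C1-C8 and 1.87 Å for O3-C9 at the transition state of the chair E-alkene path, and at the transition state of the chair E-alkene path, C1-C8 is less advanced than O3-C9. In the boat E-alkene structure the calculation finds 2.78 Å for C1-C8 and 1.88 Å for O3-C9 at the transition state of the boat E-alkene path, and at the transition state of the boat E-alkene path, O3-C9 is further along than C1-C8. The boat Z-alkene structure has 2.56 Å for C1-C8 and 1.91 Å for O3-C9 at the transition state of the boat Z-alkene path, and at the transition state of the boat Z-alkene path, O3-C9 is further along than C1-C8.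

Does the C1-C8 distance at the transition state go along with the barrier here?

Among the four paths, in four of the five pairs that differ in both, the lower barrier in electronic energy above the reactant at its lowest located minimum at ωB97M-V/def2-TZVP//B3LYP-D3(BJ)/def2-SVP in the gas phase goes with the longer C1-C8 distance at the transition state, in the other one with the shorter; in one further pair the barrier differs though that distance does not.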